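I start with what is drawn. The reactant is `C=[C:8]([N:7]=O)[C:9](=C)[O:4]C`. C8 and C9 are neighbours, joined by a single bond. Each of them also carries a terminal methylene group through a double bond. C8 bears the nitroso group through N7. C9 bears the methoxy group through O4. The products are `C[O:4][N:7]=O` and `C=[C:8]=[C:9]=C`.

Now the bookkeeping. O4-N7 forms. C8-N7 breaks. C9-O4 breaks. The link C9-C8 is drawn single in the reactant and double in the four-carbon product, so it rises to a double bond. The four atoms O4, C9, C8 and N7 close a ring of four atoms at the transition state. I commit to that picture and go on.

What would one expect from the structures alone? The forecaster reasoned that a four-centre fragmentation is intrinsically costly. It thought that the lone pairs on the ether oxygen and the nitroso nitrogen would ease the electron flow somewhat. The forecaster judged the four-carbon product to be high in energy and the reactant to be well conjugated, so it expected a step that runs uphill with a large barrier. With the energy rising toward the products, the transition state should sit late. On the sequence, the forecaster expected the carbon-oxygen bond at C9 to stretch earliest, with the oxygen drawn toward the nitroso nitrogen. It thought that the new oxygen-nitrogen bond would grow alongside in the opening part. The carbon-nitrogen bond was expected to let go afterwards, through one saddle point. That sequence should give the path a two-stage character.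

Now I walk the path. Two conventions come in here. On the energies, energies are given in electronic energy at B3LYP-D3(BJ)/def2-SVP in the gas phase, unless something else is named, and a barrier is counted from the minimum at the reactant end of the path. On the bonds, by bond order is meant the Wiberg bond order in the IAO basis, by charge the IAO charge.

I look at the reactant end of the stretch. What I want there is the gap between O4 and N7, next to the two bonds that are to go. In the calculation, 1% into the stretch of the path in which the bonds change, the electronic energy at B3LYP-D3(BJ)/def2-SVP in the gas phase stands at 13.9 kcal/mol above the minimum at the reactant end of the path; O4-N7 is 2.31 Å long (bond order 0.04), C8-N7 is 1.47 Å long (0.98), C9-O4 is 1.38 Å long (0.99).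

Next question: where does the top lie? In the calculation, the transition state lies at 61% of the stretch of the path in which the bonds change. On the position: the blind forecast that the transition state would be late holds: judged by how far the bond changes have come, the transition state is late.

How high is the top? The calculation gives a 76.7 kcal/mol barrier in electronic energy above the minimum at the reactant end of the path at B3LYP-D3(BJ)/def2-SVP in the gas phase. On the same geometries it gives an 88.3 kcal/mol barrier in electronic energy above the minimum at the reactant end of the path at ωB97M-V/def2-TZVP//B3LYP-D3(BJ)/def2-SVP in the gas phase. On the height: the blind forecast of 50.0 kcal/mol for the barrier in electronic energy above the minimum at the reactant end of the path at B3LYP-D3(BJ)/def2-SVP in the gas phase lies 26.7 kcal/mol under the calculated value.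

What do the bonds look like at the top? According to the calculation, C9-O4 is further along than O4-N7 at the transition state. On the sequence along the whole path: the blind forecast that C9-O4 would change before O4-N7 along the path stays open: the calculation does not settle it. On the shape of the path: the forecast that the path would run in two stages does not hold: the path runs in one stage.

One stop is left, the product end of the stretch. There I look at the same three distances, and at the energy of the two fragments as they part. In the calculation, 99% into the stretch of the path in which the bonds change, the electronic energy at B3LYP-D3(BJ)/def2-SVP in the gas phase stands at 52.7 kcal/mol above the minimum at the reactant end of the path; O4-N7 is 1.51 Å long (bond order 0.90), C8-N7 is 2.53 Å long (0.04), C9-O4 is 2.66 Å long (0.00).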